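`c1ccc([C:7]#[N+:5][CH2-:6])cc1.C[C:8]#[C:1]C(F)(F)F`

We change one group and nothing else: the group on C7 is phenyl in one member and methyl in the other. Let us draw the phenyl member in full, with labels on the reacting atoms: `c1ccc([C:7]#[N+:5][CH2-:6])cc1.C[C:8]#[C:1]C(F)(F)F>>C[C:8]1=[C:1](C(F)(F)F)[C:7](c2ccccc2)=[N:5][CH2:6]1`. The methyl member starts from `[CH2-:6][N+:5]#[C:7]C`, meets the same partner, `C[C:8]#[C:1]C(F)(F)F`, and closes to `C[C:7]1=[N:5][CH2:6][C:8](C)=[C:1]1C(F)(F)F`. Two bonds form, C7-C1 and C6-C8. The product ring holds five atoms: C1, C7, N5, C6 and C8. The varied group sits directly on C7, an atom that gains a bond, while C6 lies on the other side of N5.

What does this swap do to the barrier? At the two transition states, what happens to the new bond at C7, and what happens to the one at the other end of the chain? How evenly do the two bonds grow, and where does the step end?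

Before we write down any energy, we fix the convention: here the level is ωB97M-V/def2-TZVP//B3LYP-D3(BJ)/def2-SVP in the gas phase, energies are told in electronic energy and a barrier is measured from the separated molecules, save where something else is named. Now the comparison we came for. Going from the methyl member to the phenyl member raises the barrier in electronic energy above the separated molecules at ωB97M-V/def2-TZVP//B3LYP-D3(BJ)/def2-SVP in the gas phase by 1.1 kcal/mol, from 3.3 kcal/mol to 4.4 kcal/mol.

We go to the transition states and look at the bond on the changed carbon, C7-C1. C7-C1 at the transition state of the methyl member, 2.43 Å, is shorter than that bond at the transition state of the phenyl member, 2.48 Å. Next we move along the chain and read the other new bond across the two members. C6-C8 at the transition state of the methyl member, 2.64 Å, is longer than that bond at the transition state of the phenyl member, 2.52 Å. Inside each member, we set the two distances beside each other. C7-C1 at the transition state of the methyl member, 2.43 Å, is shorter than C6-C8, 2.64 Å, and C7-C1 at the transition state of the phenyl member, 2.48 Å, is shorter than C6-C8, 2.52 Å.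

We also want to ask how far each bond has come, and for that we turn from distances to bond orders. By bond order is meant the Wiberg bond order in the IAO basis, at B3LYP-D3(BJ)/def2-SVP. Which of the two new bonds has come further in each member? At the transition state of the methyl member, C6-C8 and C7-C1 are about equally far along, and C6-C8 and C7-C1 are about equally far along at the transition state of the phenyl member. Across the pair, the two members are about the same in the share of its change in bond order that C7-C1 has made and the share of its change in bond order that C6-C8 has made, all at the transition state. Where do the two saddle points stand along the path? The transition state is early in both members.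

Now we turn to the end of the path, the two products. The reaction energy in electronic energy between the separate, relaxed molecules of the two sides at ωB97M-V/def2-TZVP//B3LYP-D3(BJ)/def2-SVP in the gas phase for the methyl member, -100.6 kcal/mol, is lower than that for the phenyl member, -97.3 kcal/mol.

Does the barrier go along with the C6-C8 distance at the transition state in this pair?

In this pair the lower barrier in electronic energy above the separated molecules at ωB97M-V/def2-TZVP//B3LYP-D3(BJ)/def2-SVP in the gas phase goes with the longer C6-C8 distance at the transition state.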